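In `COC(=O)C[C:1](=[O:5])[Si:8](C)(C)C>>COC(=O)C[C:1][O:5][Si:8](C)(C)C`, the bond to be made is Si8-O5 and the bond to be broken is Si8-C1. The step drawn here, read from left to right, is a 1,2-shift of silicon from carbon to oxygen in an acylsilane. The reactant is a methyl ester whose carbonyl carbon is joined through one methylene group to C1. C1 is itself a carbonyl carbon: it is double-bonded to O5 and singly bonded to the methylene carbon and to Si8, and it bears no hydrogen. Si8 carries three methyl groups beside C1, and O5 has C1 as its sole partner. The product is a siloxycarbene with the ester group and the methylene carbon at one end. Its C1 has two neighbours as drawn, the methylene carbon and O5, and bears no hydrogen. Both molecules are drawn neutral, with no formal charge on any atom. C1-O5 drops to a single bond, and O5 becomes the bridge between C1 and Si8. The four partners of Si8 on the product side are O5 and the three methyl groups. All energies are electronic energies in the gas phase; reaction energies are differences between the reactant and the product, each at its lowest located minimum; one set of geometries, optimised at B3LYP-D3(BJ)/def2-SVP, serves both levels. This step's reaction energy is 31.2 kcal/mol at B3LYP-D3(BJ)/def2-SVP and 26.9 kcal/mol at B3LYP-D3(BJ)/def2-TZVP: a shift of -4.3 kcal/mol. In this class, with 105 steps counted, the shift has its median at -3.7 kcal/mol; -4.2 kcal/mol to -3.3 kcal/mol holds eight of ten; this step, one of those counted, lies under that span. For a further step of this class, the reaction energy at B3LYP-D3(BJ)/def2-TZVP is estimated as the one at B3LYP-D3(BJ)/def2-SVP less 3.7 kcal/mol, allowing 0.5 kcal/mol, that span's farthest reach from its median; the margin tells how well the one level can stand in for the other in this class, not how accurate either is. Applied to this step, the rule turns 31.2 kcal/mol into 27.5 kcal/mol (less 3.7 kcal/mol); the value computed at B3LYP-D3(BJ)/def2-TZVP is 26.9 kcal/mol, a gap of 0.6 kcal/mol, outside the margin.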